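`CC(C)(C)/[CH:7]=[C:4](\Cl)C(=[OH+])[CH:1]=[CH2:5]`

The bonds to be made and broken, C5-C7 among them, all stand in this one line: `CC(C)(C)/[CH:7]=[C:4](\Cl)C(=[OH+])[CH:1]=[CH2:5]>>CC(C)(C)[C@@H:7]1[CH2:5][CH+:1]C(O)=[C:4]1Cl`. As drawn, from left to right, this step is a Nazarov cyclisation. What do you have on the left? You have a cation built on an open chain of five carbons, running C5, C1, the carbon that bears the oxygen, C4, C7. That middle carbon is drawn with a double bond to an oxygen that carries a hydrogen and the formal positive charge, so you are looking at a ketone with a proton on its oxygen. On one side of it is a plain vinyl group: C1 bears one hydrogen and C5 is a methylene end. On the other side, C4 bears a chlorine, and C7 bears one hydrogen and a tert-butyl group. As drawn, the chlorine and the tert-butyl group stand on the same side of the double bond between C4 and C7.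

Which bond has to be made? C5-C7 forms, and it joins the two ends of the chain. What happens to the double bonds? C5-C1 drops to a single bond, and C4-C7 drops to a single bond. Does any bond break outright? None does: every atom keeps all the neighbours it had.

What is new on the right? A five-membered carbon ring now stands there, with C7 as a stereocentre drawn in one configuration. The oxygen is a hydroxyl group on a carbon joined to C4 by a new double bond, C4 still bears its chlorine, and the formal positive charge has moved to C1.

Both barriers are electronic energies in the gas phase, counted from the reactant at its lowest located minimum, on geometries from B3LYP-D3(BJ)/def2-SVP. 16.8 kcal/mol at M06-2X/def2-TZVP, 16.8 kcal/mol at ωB97M-V/def2-TZVP: this step's barrier moves by 0.0 kcal/mol between the two. The class's own record, 130 steps computed alike: a median move of -0.7 kcal/mol, eight of ten from -1.4 kcal/mol to -0.2 kcal/mol: this step lies over the upper end of that span. Add the class's median to a barrier at M06-2X/def2-TZVP: in eight of ten or more of these steps the sum lay within 0.7 kcal/mol of the barrier at ωB97M-V/def2-TZVP; on a next step of the class allow for as much. This step's own sum, 16.1 kcal/mol, misses its barrier at ωB97M-V/def2-TZVP by 0.7 kcal/mol: within the allowance; that allowance is the span's longer side: a step can lie beyond the nearer end of the span and within the allowance; with nothing added the two barriers lie 0.0 kcal/mol apart; this step is one of the 130 steps counted.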